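`Fc1ccccc1[C@H:4]1[CH2:9][CH:6]=[N:7]1`

An ortho-fluorophenyl group and one hydrogen sit on C4, the ring carbon bonded to both N7 and C9, in the reaction `Fc1ccccc1[C@H:4]1[CH2:9][CH:6]=[N:7]1>>Fc1ccccc1/[CH:4]=[N:7]/[CH:6]=[CH2:9]`. As drawn, from left to right, this step is a four-electron ring opening of a 1-azetine. The reactant is a four-membered ring of three carbons and one nitrogen, with the atoms in the sequence C4, C9, C6, N7 and a bond from N7 back to C4. The aryl group is the one substituent on this ring, and C4 is its one stereocentre. The fluorine stands on the aromatic carbon adjacent to the one that carries C4. C9 is a methylene carbon between C4 and C6. C6 bears one hydrogen and is joined to N7 by the double bond of the ring. N7 bears no hydrogen and has only C4 and C6 as neighbours. In the step, C4-C9 breaks, and this is the one bond lost from the ring. No new bond forms between atoms that were apart in the reactant. C6-C9 rises to a double bond, C4-N7 rises to a double bond, and C6-N7 drops to a single bond. No hydrogen changes its atom, and no bond of the ortho-fluorophenyl ring changes. The product `[CH2:9]=[CH:6]/[N:7]=[CH:4]/c1ccccc1F` is an open chain with nitrogen at its centre: C4 now bears the aryl group and one hydrogen and has lost its stereocentre, N7 links two double bonds, and C9 is a terminal methylene group. As drawn, the aryl group and C6 lie on opposite sides of the new double bond C4-N7. Both barriers count from the reactant at its lowest located minimum, at B3LYP-D3(BJ)/def2-SVP in the gas phase, with geometries and harmonic frequencies of that level; in this class one molecule passes through the saddle point. The energy that vibrations keep at absolute zero, the zero-point energy, differs between starting point and saddle point: that difference is added. A correction of -1.5 kcal/mol leads from 26.7 kcal/mol in electronic energy to 25.2 kcal/mol with zero-point energy. 329 reactions of the class are counted: their median correction is -1.8 kcal/mol, and four of five run from -2.1 kcal/mol to -1.5 kcal/mol. Among these reactions a correction of -1.8 kcal/mol brought the electronic barrier to the one with zero-point energy, within a margin of 0.3 kcal/mol, in at least four cases in five. What the median correction gives here, 24.9 kcal/mol, misses the computed 25.2 kcal/mol by 0.3 kcal/mol: inside the margin.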